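This case concerns a single step, and the discussion starts from what the forecaster had before it: the structures, the bonds that change, the level, the medium and the question put. It had no number of the calculation. The reaction as drawn is `O=[C:9](O)[OH:1].C/[N:5]=[CH:2]\C>>C[N:5]([OH:1])[CH:2](C)[C:9](=O)O`. Partner A is `O=[C:9](O)[OH:1]`, which bears O1 and C9, and partner B is `C/[CH:2]=[N:5]\C`, which bears C2 and N5. Read from the drawing, C9 is bonded to O1 in partner A, and C2 and N5 are joined by a double bond in partner B. In the product C9 is bonded to C2, O1 is bonded to N5, and C2-N5 is a single bond. Two bonds form, C2-C9 and N5-O1, and C9-O1 breaks in the same step.

The forecaster reasoned that all of this would happen in one concerted four-centre motion. The forecaster pictured a four-membered ring of C2, C9, O1 and N5 at the saddle point. It thought that the orbitals could overlap only poorly in such a ring. The forecaster judged the C9-O1 bond to be strong, and it judged O1 a poor site for attack by the lone pair of N5. It argued that C2 would be a weak nucleophile toward C9. The forecaster expected a barrier above anything an ordinary addition would cost. The forecaster reasoned that C9-O1 would have to stretch a good deal before O1 could engage N5. It expected C2-C9 to be still long at that point, and it concluded that the transition state would be late.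

The energies of the step come next. What follows is electronic energy at ωB97M-V/def2-TZVP on geometries from B3LYP-D3(BJ)/def2-SVP in the gas phase wherever nothing else is named, with each barrier counted from the complex of the two partners. The two ends of the path are separated by a reaction energy of 30.0 kcal/mol in electronic energy between the minima at the two ends of the path at ωB97M-V/def2-TZVP//B3LYP-D3(BJ)/def2-SVP in the gas phase. Three levels then bear on the saddle point. The barrier in electronic energy above the complex of the two partners in the gas phase, always with the saddle point and the minima on both sides as optimised at B3LYP-D3(BJ)/def2-SVP, comes to 92.3 kcal/mol at B3LYP-D3(BJ)/def2-SVP, 99.0 kcal/mol at M06-2X/def2-TZVP and 94.9 kcal/mol at ωB97M-V/def2-TZVP. The blind forecast of 60.0 kcal/mol for the barrier in electronic energy above the complex of the two partners at ωB97M-V/def2-TZVP//B3LYP-D3(BJ)/def2-SVP in the gas phase lies 34.9 kcal/mol under the calculated value.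

The geometry of the saddle point can now be taken bond by bond. For the new carbon-carbon bond the optimised structure has a C2-C9 distance of 1.74 Å at the transition state, set against a C2-C9 distance of 1.54 Å at the product end of the path. The blind forecast of 2.00 Å for C2-C9 at the transition state is 0.26 Å longer than the calculated value. The bond that breaks stands beside it, and the path has a C9-O1 distance of 1.35 Å at the reactant end of the path and then a C9-O1 distance of 1.72 Å at the transition state. The forecast of 1.90 Å for C9-O1 is 0.18 Å longer than the calculated value. The other new bond, which joins the oxygen to the nitrogen, shows an N5-O1 distance of 1.96 Å and an N5-O1 distance of 1.43 Å at the product end of the path.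

Electronic structure gives a further view of the same point on the path. Charges are IAO charges and bond orders are Wiberg bond orders in the IAO basis, at B3LYP-D3(BJ)/def2-SVP. Among the frontier orbitals of the separate partners, the gap from the HOMO of partner B to the LUMO of partner A at B3LYP-D3(BJ)/def2-SVP, 6.1 eV, is smaller than the gap from the HOMO of partner A to the LUMO of partner B at B3LYP-D3(BJ)/def2-SVP, 8.4 eV. Charge passes between the partners on the way to the saddle point: partner B has given up 0.20 e of charge at the transition state, and partner A has taken up 0.20 e of charge at the transition state. On partner B, the calculation assigns a charge of -0.26 e on N5 at the reactant end of the path and a charge of -0.09 e on N5 at the transition state. The neighbouring atom of that partner carries a charge of 0.07 e on C2 at the reactant end of the path and a charge of -0.07 e on C2 at the transition state. On partner A, the carbon carries a charge of 0.66 e on C9 at the reactant end of the path and a charge of 0.59 e on C9 at the transition state. The oxygen that migrates carries a charge of -0.50 e on O1 at the reactant end of the path and a charge of -0.54 e on O1 at the transition state.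

Last comes the degree of bond change. The bond orders at the saddle point are a bond order of 0.61 for C2-C9, a bond order of 0.43 for N5-O1 and a bond order of 0.51 for C9-O1. For the drawn double bond, the same structure has a bond order of 1.24 for C2-N5. At the transition state, C2-C9 is further along than N5-O1. C2-C9 stands at 66% of its change in bond order at the transition state, N5-O1 stands at 42% of its change in bond order and C9-O1 stands at 52% of its change in bond order. The three forming and breaking bonds have made 54% of their change in bond order on average. The blind forecast that the transition state would be late does not hold: the saddle point is central.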